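`C[N:4]1[C:2](=O)[CH2:5][C@@:9]1(C)c1ccc(Br)cc1`

N4 carries a methyl group, and C9 carries a methyl group and a para-bromophenyl group, in the step `C[N:4]1[C:2](=O)[CH2:5][C@@:9]1(C)c1ccc(Br)cc1>>C[N:4]=[C:2]=O.C[C:9](c1ccc(Br)cc1)=[CH2:5]`. As drawn, from left to right, this step is a [2+2] cycloreversion of a beta-lactam to an alkene and an isocyanate. The reactant is one molecule, a lactam whose four-membered ring holds one nitrogen atom and three carbon atoms. Within that ring, C2 is the carbonyl carbon of the amide, C5 is a methylene carbon, and C9 is a quaternary carbon, the stereocentre of the reactant. The product side holds two molecules, and neither has a stereocentre. One is methyl isocyanate, `C[N:4]=[C:2]=O`, in which C2 stands between N4 and its oxygen atom, double-bonded to each. The other is the alkene `[CH2:5]=[C:9](C)c1ccc(Br)cc1`, in which C5 is the methylene end of the double bond and C9 links that double bond to the bromophenyl ring. Two bonds break: C5-C2, between the methylene carbon and the carbonyl carbon, and C9-N4, between the quaternary carbon and the amide nitrogen. These are the two opposite sides of the ring, and each product keeps one of the two remaining ring bonds. The product side has no bond between atoms that are unbonded in the reactant. C5-C9 rises to a double bond, and N4-C2 rises to a double bond. The level is B3LYP-D3(BJ)/def2-SVP in the gas phase, for geometries and harmonic frequencies too; the two reaction energies told here are taken between the separate, relaxed molecules of the two sides, as the product side's energy less the reactant side's; in this class one molecule becomes two; for the free energies every species is an ideal gas at 1 atm and 298.15 K; the entropy term is minus the temperature times the change of entropy, product side less reactant side, a plus sign for entropy lost. For this step the calculation gives a reaction energy of 17.9 kcal/mol in electronic energy and of 0.7 kcal/mol in free energy: its correction is -17.2 kcal/mol. -14.9 kcal/mol is the entropy term by itself: splitting one molecule into two trades vibration for translation and rotation; beside the entropy term stands -2.3 kcal/mol of zero-point energy and thermal enthalpy. Taking every class together, over 8,900 computed steps in which one molecule becomes two, none larger than 27 non-hydrogen atoms, the corrections have -15.2 kcal/mol as their median, and four in five of them lie from -17.1 kcal/mol to -13.4 kcal/mol; for a similar step of a class not counted here the rule by the count of molecules says: take 15.2 kcal/mol off its electronic reaction energy; margin 1.9 kcal/mol. The margin is too narrow for some kinds of splitting, though, which take off about 18 kcal/mol. Counting this class alone, 46 steps give a median correction of -16.8 kcal/mol, four in five between -17.9 kcal/mol and -16.2 kcal/mol; this step lies inside that range. The class's own rule puts the reaction energy in free energy of a further step of the class at its electronic reaction energy less 16.8 kcal/mol, margin 1.1 kcal/mol, that range's farthest reach from its median, which covers at least four in five of the counted steps; such a margin covers the correction alone and says nothing of how accurate either reaction energy is. For this step the estimate by the count of molecules is 2.7 kcal/mol, the computed value 0.7 kcal/mol: 2.0 kcal/mol away, outside the count's margin of 1.9 kcal/mol. With the class known, 17.9 kcal/mol less 16.8 kcal/mol comes to 1.1 kcal/mol, which leaves 0.4 kcal/mol to the computed 0.7 kcal/mol, inside the class's margin of 1.1 kcal/mol; the nearer estimate is the class's.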